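How does the step `O=[C:2](O)[NH2:3].C/[CH:8]=[CH:7]\N>>C[C@H:8]([C@H:7](N)[C:2](=O)O)[NH2:3]` run, and how high is its barrier?

In the first reactant, C2 carries a doubly bonded oxygen, a hydroxyl group and the amino nitrogen N3. In the second reactant, C7 and C8 are joined by a double bond; C7 carries an amino group and C8 carries a methyl group. In this step C7-C2 forms, C8-N3 forms, C2-N3 breaks and C7-C8 drops to a single bond. At the transition state the reacting atoms form a ring of four atoms.

The forecaster reasoned that one four-centre arrangement would carry all these changes over a single transition state. It concluded that the path should run in a single stage. The forecaster argued that neither new bond would have a clean donor-acceptor pairing. It reasoned that delocalisation of the lone pair of N3 into the carbonyl would strengthen C2-N3 and that breaking this bond would cost a great deal. It thought that orbital overlap would be poor in so small a cyclic arrangement. The forecaster concluded that all this should push the barrier up. On timing, the forecaster pictured C7 bonding to C2 first and loosening C2-N3. It expected the cleavage of C2-N3 to run ahead of the formation of C8-N3. The forecaster judged that the breaking of a strong bond should give a transition state that resembles the product and sits late.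

Energies are given in electronic energy at B3LYP-D3(BJ)/def2-SVP in the gas phase, unless something else is named, and a barrier is counted from the complex of the two partners. The charges are IAO charges and the bond orders are of Wiberg's kind, in the IAO basis.

The atoms to look at are C7, C2, C8 and N3. At 2% of the stretch of the path in which the bonds change the electronic energy at B3LYP-D3(BJ)/def2-SVP in the gas phase is 33.0 kcal/mol above the complex of the two partners, with C7-C2 at 2.43 Å (bond order 0.04), C8-N3 at 2.44 Å (0.01), C2-N3 at 1.40 Å (1.07).

Where does the transition state lie? The transition state comes at 37% of the stretch of the path in which the bonds change. Which lengths do C7-C2, C8-N3 and C2-N3 have there? At 37% of the stretch of the path in which the bonds change the electronic energy at B3LYP-D3(BJ)/def2-SVP in the gas phase is 70.8 kcal/mol above the complex of the two partners, with C7-C2 at 1.84 Å (bond order 0.53), C8-N3 at 2.08 Å (0.37), C2-N3 at 1.52 Å (0.84). The blind forecast that the transition state would be late does not hold: judged by how far the bond changes have come at the transition state, 41% on average (under 40% early, over 60% late), the transition state is central; the per cent of the stretch says where it lies on the way, which is another measure.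

How high is this saddle point? The calculation gives a 70.9 kcal/mol barrier in electronic energy above the complex of the two partners at ωB97M-V/def2-TZVP//B3LYP-D3(BJ)/def2-SVP in the gas phase. The path itself has a 70.8 kcal/mol barrier in electronic energy above the complex of the two partners at B3LYP-D3(BJ)/def2-SVP in the gas phase. The blind forecast of 55.0 kcal/mol for the barrier in electronic energy above the complex of the two partners at B3LYP-D3(BJ)/def2-SVP in the gas phase came out 15.8 kcal/mol too low.

As for the shape of the path, the blind forecast that the path would run in one stage holds: the path has a single stage.

Do the bonds change together or one after the other? Along the path C7-C2 changes before C2-N3. C7-C2 is half changed at 34% of the stretch of the path in which the bonds change, and C2-N3 is half changed at 61% of that stretch. The pair C2-N3 and C8-N3 remains. The blind forecast that C2-N3 would change before C8-N3 along the path has the numbers leaning against it: they put C8-N3 ahead, though not by enough on every measure for a firm call.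

The bond to watch next is C2-N3. At 75% of the stretch of the path in which the bonds change the electronic energy at B3LYP-D3(BJ)/def2-SVP in the gas phase is 34.4 kcal/mol above the complex of the two partners, with C7-C2 at 1.57 Å (bond order 0.88), C8-N3 at 1.52 Å (0.94), C2-N3 at 1.78 Å (0.44). The point at 75% of that stretch is not the path's end: its energy stands 27.9 kcal/mol above the minimum at the product end of the path. The step has a reaction energy in electronic energy between the minima at the two ends of the path at B3LYP-D3(BJ)/def2-SVP in the gas phase that comes to 6.5 kcal/mol.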